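`CC[c:11]1cc[c:1]([O:6][CH2:8][CH:10]=[CH2:4])[cH:7][cH:5]1`

Two bonds carry this step: C7-C4 forms and O6-C8 breaks. In the reactant `CC[c:11]1cc[c:1]([O:6][CH2:8][CH:10]=[CH2:4])[cH:7][cH:5]1` the oxygen O6 joins the ring carbon C1 to the allyl chain C8, C10, C4, and C7 is the ring carbon next to C1. In the product `CC[C:11]1=[CH:5][C@@H:7]([CH2:4][CH:10]=[CH2:8])[C:1](=[O:6])C=C1` the chain is attached to C7 through C4. The drawn structures show the rest of the reorganisation. C1-O6 rises to a double bond, and C8-C10 rises to a double bond at the new chain end. C10-C4 drops to a single bond, and C7-C1 drops to a single bond. C7 now bears four substituents, and the carbon ring of the product is drawn as a cyclohexadienone with localised double bonds.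

At the saddle point six of the eight labelled atoms, namely C1, O6, C8, C10, C4 and C7, form a ring in a boat shape. A bond that changes lies outside that ring, on the side of C5 and C11.

The saddle point and the minima on both sides were optimised at B3LYP-D3(BJ)/def2-SVP in the gas phase. Every other level treated below is a single point on those structures. What does the passage cost at the level of the geometries? How far does the number differ when the basis set is exchanged, and how far when both the functional and the basis set are exchanged?

A convention comes before any energy: unless something else is named, an energy here is an electronic energy at B3LYP-D3(BJ)/def2-SVP in the gas phase, and a barrier is counted from the reactant at its lowest located minimum. For the geometry's own level the computed result is a 37.9 kcal/mol barrier in electronic energy above the reactant at its lowest located minimum at B3LYP-D3(BJ)/def2-SVP in the gas phase. The product side is described by a reaction energy of 10.0 kcal/mol in electronic energy between the separate, relaxed molecules of the two sides at B3LYP-D3(BJ)/def2-SVP in the gas phase.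

The next level keeps the same functional with another basis set. The calculation finds a 36.4 kcal/mol barrier in electronic energy above the reactant at its lowest located minimum at B3LYP-D3(BJ)/6-31G(d)//B3LYP-D3(BJ)/def2-SVP in the gas phase. Set against the geometry's own level, in electronic energy in the gas phase, the change from B3LYP-D3(BJ)/def2-SVP to B3LYP-D3(BJ)/6-31G(d)//B3LYP-D3(BJ)/def2-SVP lowers the barrier, counted from the reactant at its lowest located minimum, by 1.6 kcal/mol. The accompanying value for the two sides is a reaction energy of 9.1 kcal/mol in electronic energy between the separate, relaxed molecules of the two sides at B3LYP-D3(BJ)/6-31G(d)//B3LYP-D3(BJ)/def2-SVP in the gas phase.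

The remaining level differs in both respects. Here the single points yield a 45.0 kcal/mol barrier in electronic energy above the reactant at its lowest located minimum at ωB97M-V/def2-TZVP//B3LYP-D3(BJ)/def2-SVP in the gas phase. With it comes a reaction energy of 8.4 kcal/mol in electronic energy between the separate, relaxed molecules of the two sides at ωB97M-V/def2-TZVP//B3LYP-D3(BJ)/def2-SVP in the gas phase. As for the difference in the barrier, in electronic energy in the gas phase, the change from B3LYP-D3(BJ)/def2-SVP to ωB97M-V/def2-TZVP//B3LYP-D3(BJ)/def2-SVP raises the barrier, counted from the reactant at its lowest located minimum, by 7.1 kcal/mol.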